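`C[Si-:7](C)[S@H+:5]C1(c2ccccc2Cl)CC1`

Take the drawing and read off the groups at the reacting atoms: Si7 bears two methyl groups, and S5 bears a ring carbon that also carries a benzene ring, in `C[Si-:7](C)[S@H+:5]C1(c2ccccc2Cl)CC1>>C[SiH:7](C)[S:5]C1(c2ccccc2Cl)CC1`. As drawn, from left to right, this step is a shift of a hydrogen from sulfur to silicon in the Lewis adduct of a silylene with a single thiol molecule, the second half of the insertion into the S-H bond, computed in the gas phase. How many molecules stand on each side? One on the left and one on the right. What is the molecule on the left, `C[Si-:7](C)[SH+:5]C1(c2ccccc2Cl)CC1`? It is neutral overall, with a negative formal charge on Si7 and a positive formal charge on S5. You count three bonds at Si7, and the drawing leaves a lone pair there. You also count three bonds at S5, one of them to H5. What is the molecule on the right, `C[SiH:7](C)[S:5]C1(c2ccccc2Cl)CC1`? It carries no formal charges. Here you count four bonds at Si7 and two at S5. Which bonds differ between the two sides? The Si7-H5 bond forms and the S5-H5 bond breaks: one bond is new, one is gone, and H5 is the atom they share. Where does H5 stand on each side? On the left it is bonded to S5 alone, and on the right to Si7 alone. What about the ring carbon's own ring? It has three carbon atoms. And the chlorine? It stands on the benzene ring, on the atom next to the one that joins the three-membered ring. For both reaction energies the reactant side's energy is taken off the product side's: a difference between the reactant and the product, each at its lowest located minimum; the level is B3LYP-D3(BJ)/def2-SVP in the gas phase, for geometries and harmonic frequencies too; in this class one molecule becomes another; ideal gases, 1 atm for each species, 298.15 K: so the free energies are defined; the entropy term is the step's change of entropy times minus the temperature, and entropy that is lost gives that term a plus sign. This step's reaction energy: -50.9 kcal/mol in electronic energy, -50.2 kcal/mol in free energy; the correction is +0.7 kcal/mol. The number of molecules stays the same, so translation and nearly all rotation carry over: the entropy term alone comes to +0.3 kcal/mol; zero-point energy and thermal enthalpy account for the other +0.4 kcal/mol of the correction. Taking every class together, over 17,607 computed steps in which one molecule becomes another, none larger than 26 non-hydrogen atoms, the corrections centre on a median of +0.1 kcal/mol, with four in five between -1.6 kcal/mol and +3.1 kcal/mol; without a class to go by, the rule by the count of molecules gives the estimate: the electronic reaction energy itself, with a margin of 3.0 kcal/mol. The 141 steps counted for this class have their median correction at +1.3 kcal/mol, and four in five of the corrections lie between +0.5 kcal/mol and +2.2 kcal/mol; this step lies inside that range. The class's rule gives a further step's reaction energy in free energy as its electronic reaction energy plus 1.3 kcal/mol, and its margin is 0.9 kcal/mol (how far that range reaches from its median: at least four in five of the counted steps stay within that margin); such a margin covers the correction alone and says nothing of how accurate either reaction energy is; 0.9 kcal/mol on a median correction of 1.3 kcal/mol: more than half: what the class adds for a further step is the direction of the correction more than a number. Worked on this step, the rule by the count of molecules keeps -50.9 kcal/mol; the calculation has -50.2 kcal/mol; the two lie 0.7 kcal/mol apart, inside the count's margin of 3.0 kcal/mol. The class's rule, worked likewise: -50.9 kcal/mol plus 1.3 kcal/mol gives -49.6 kcal/mol, and that lies 0.6 kcal/mol from the computed -50.2 kcal/mol, inside the class's margin of 0.9 kcal/mol; on this step the class's rule is the closer of the two.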